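`COC[C:6]#[N+:3][N-:1]/[CH:8]=[N:7]/C`

C6-N7 has to be made, and C6-N3, N1-C8 and C8-N7 have to change, in `COC[C:6]#[N+:3][N-:1]/[CH:8]=[N:7]/C>>COC[c:6]1[n:7](C)[cH:8][n:1][n:3]1`. As drawn, from left to right, this step is a ring closure of an N-imidoyl nitrile imine to a 4H-1,2,4-triazole.

What does the reactant carry? It is an open chain. C6 bears a methoxymethyl group and a triple bond to N3, which carries a formal positive charge. N3 is bonded to N1, which carries a formal negative charge. N1 is bonded to C8, a carbon with one hydrogen and a double bond to N7, and N7 bears a methyl group.

Which bond is new? C6-N7 forms, between the carbon with the methoxymethyl group and the nitrogen with the methyl group. No bond breaks.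

What happens to the other three bonds? C8-N7 drops to a single bond, N1-C8 rises to a double bond, and C6-N3, triple in the reactant, is a double bond in the drawn product.

What is the product? It is a neutral five-membered ring, closed by C6-N7, and the formal charges on N3 and N1 are gone.

B3LYP-D3(BJ)/def2-SVP for energies, geometries and harmonic frequencies alike, an ideal gas at 298.15 K and 1 atm; in this class one molecule passes through the saddle point, and barriers count from the reactant at its lowest located minimum. The Gibbs free energy of activation is the electronic barrier plus the changes in zero-point energy and thermal enthalpy, plus the entropy term, which is minus the temperature times the change in entropy. In free energy the barrier of this step reads 6.5 kcal/mol, in electronic energy 6.8 kcal/mol: they differ by the correction, -0.3 kcal/mol. Over 33 counted steps of the class: a median correction of +0.7 kcal/mol, +0.4 kcal/mol to +1.2 kcal/mol for four in five; this step's correction lies under that range. Adding 0.7 kcal/mol to the electronic barrier of each of these steps gave the one in free energy to within 0.5 kcal/mol in at least four cases in five: the margin to keep. Checked on this step itself: 7.5 kcal/mol from the rule, 6.5 kcal/mol from the calculation, a distance of 1.0 kcal/mol, outside the margin.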